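What is the barrier of this ketene and aldehyde step, and how far does the quoted figure depend on what is counted?

In `CC(C)[CH:9]=[C:3]=O`, C9 bears an isopropyl group and a hydrogen and is double-bonded to C3, which is double-bonded to an oxygen. In `COC(=O)OC[CH:1]=[O:5]`, C1 bears a hydrogen, is double-bonded to O5 and is joined to a methylene group that links it to a carbonate group. The step as drawn is `CC(C)[CH:9]=[C:3]=O.COC(=O)OC[CH:1]=[O:5]>>COC(=O)OC[C@@H:1]1[C@H:9](C(C)C)[C:3](=O)[O:5]1`. Two bonds form, C9-C1 and C3-O5. C9-C3 drops to a single bond and C1-O5 drops to a single bond. The product holds a four-membered ring.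

As drawn, from left to right, this step is a [2+2] cycloaddition of a ketene with a carbonyl compound to a beta-lactone.

The forecaster pictured O5 attacking C3 with C9-C1 closing afterwards. It thought that with no solvent the developing charges would stay unstabilized. The forecaster reasoned that the isopropyl group on C9 and the carbonate-bearing chain on C1 would largely offset each other. The forecaster guessed the barrier from these points. The forecaster reasoned that trading a carbon-carbon double bond and a carbon-oxygen double bond for two new sigma bonds should release energy, and it thought the four-membered ring would give part of that back.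

Now to the answer. Energies are given in electronic energy at ωB97M-V/def2-TZVP//B3LYP-D3(BJ)/def2-SVP in the gas phase, unless something else is named, and a barrier is counted from the separated molecules. The calculation finds a barrier of 21.8 kcal/mol in electronic energy above the separated molecules at ωB97M-V/def2-TZVP//B3LYP-D3(BJ)/def2-SVP in the gas phase. The blind forecast of 33.0 kcal/mol for the barrier in electronic energy above the separated molecules at ωB97M-V/def2-TZVP//B3LYP-D3(BJ)/def2-SVP in the gas phase was 11.2 kcal/mol too high.

This figure is only the first kind of energy. Zero-point energy is the vibrational energy that a molecule keeps even at absolute zero. Including it gives a barrier of 23.5 kcal/mol in electronic energy with zero-point energy above the separated molecules at ωB97M-V/def2-TZVP//B3LYP-D3(BJ)/def2-SVP in the gas phase. Enthalpy comes next, with a barrier of 22.9 kcal/mol in enthalpy above the separated molecules at ωB97M-V/def2-TZVP//B3LYP-D3(BJ)/def2-SVP in the gas phase. Free energy then brings a barrier of 36.4 kcal/mol in free energy (harmonic, 1 atm) above the separated molecules at ωB97M-V/def2-TZVP//B3LYP-D3(BJ)/def2-SVP in the gas phase. Another treatment of the low modes yields a barrier of 37.4 kcal/mol in free energy (low modes after Grimme, 1 atm) above the separated molecules at ωB97M-V/def2-TZVP//B3LYP-D3(BJ)/def2-SVP in the gas phase. Another standard state brings a barrier of 34.5 kcal/mol in free energy (harmonic, 1 M) above the separated molecules at ωB97M-V/def2-TZVP//B3LYP-D3(BJ)/def2-SVP in the gas phase. The remaining combination is a barrier of 35.5 kcal/mol in free energy (low modes after Grimme, 1 M) above the separated molecules at ωB97M-V/def2-TZVP//B3LYP-D3(BJ)/def2-SVP in the gas phase.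

Now the level of theory. The barrier in electronic energy above the separated molecules in the gas phase, always with the saddle point and the minima on both sides as optimised at B3LYP-D3(BJ)/def2-SVP, comes to 18.0 kcal/mol at B3LYP-D3(BJ)/def2-SVP, 23.0 kcal/mol at B3LYP/6-31G(d), 23.6 kcal/mol at M06-2X/def2-TZVP, 23.9 kcal/mol at ωB97X-D/def2-TZVP and 21.8 kcal/mol at ωB97M-V/def2-TZVP. Set against the level of the geometry, going from B3LYP-D3(BJ)/def2-SVP to B3LYP/6-31G(d)//B3LYP-D3(BJ)/def2-SVP, in electronic energy in the gas phase, raises the barrier, counted from the separated molecules, by 5.0 kcal/mol. In the same comparison, going from B3LYP-D3(BJ)/def2-SVP to M06-2X/def2-TZVP//B3LYP-D3(BJ)/def2-SVP, in electronic energy in the gas phase, raises the barrier, counted from the separated molecules, by 5.6 kcal/mol. Likewise, going from B3LYP-D3(BJ)/def2-SVP to ωB97X-D/def2-TZVP//B3LYP-D3(BJ)/def2-SVP, in electronic energy in the gas phase, raises the barrier, counted from the separated molecules, by 5.9 kcal/mol.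

Where does the step lead? The path shows a reaction energy of -30.1 kcal/mol in electronic energy between the minima at the two ends of the path at ωB97M-V/def2-TZVP//B3LYP-D3(BJ)/def2-SVP in the gas phase. The geometry's own level gives a reaction energy of -28.8 kcal/mol in electronic energy between the minima at the two ends of the path at B3LYP-D3(BJ)/def2-SVP in the gas phase. The separated molecules give a reaction energy of -34.7 kcal/mol in electronic energy between the separate, relaxed molecules of the two sides at ωB97M-V/def2-TZVP//B3LYP-D3(BJ)/def2-SVP in the gas phase. The blind forecast of -21.0 kcal/mol for the reaction energy in electronic energy between the separate, relaxed molecules of the two sides at ωB97M-V/def2-TZVP//B3LYP-D3(BJ)/def2-SVP in the gas phase was 13.7 kcal/mol too high.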